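`C[C:8]1=[C:3](C(F)(F)F)[C@H:7]2[O:4][C:2](=O)[C@:10]1(F)[CH:1]=[CH:9]2`

Bridgehead C10 bears a fluorine atom and bridgehead C7 a hydrogen atom. Next to C10 stands C8 with a methyl group, and next to C7 stands C3 with a trifluoromethyl group. The reaction as drawn is `C[C:8]1=[C:3](C(F)(F)F)[C@H:7]2[O:4][C:2](=O)[C@:10]1(F)[CH:1]=[CH:9]2>>O=[C:2]=[O:4].C[c:8]1[c:10](F)[cH:1][cH:9][cH:7][c:3]1C(F)(F)F`. As drawn, from left to right, this step is a retro-Diels-Alder loss of carbon dioxide from the bicyclic adduct of a 2-pyrone and an alkyne.

The reactant is a bicyclic lactone in which three bridges of two atoms each join C7 and C10. One bridge is the double bond between C3 and C8, which carries the two substituted carbons. The second is the double bond between C1 and C9, whose carbons each bear a hydrogen atom. The third is the lactone bridge: O4 is bonded to C7, and C2, which bears a carbonyl oxygen, is bonded to C10. Any two of the bridges lie in a six-membered ring with the bridgeheads.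

Two bonds break, C10-C2 and C7-O4, and these are the two single bonds that tie the lactone bridge to the bridgeheads. The freed bridge is carbon dioxide, `O=[C:2]=[O:4]`, in which O4-C2 rises to a double bond. The six remaining ring carbons make up the benzene ring of `C[c:8]1[c:10](F)[cH:1][cH:9][cH:7][c:3]1C(F)(F)F`, where C10-C1, C10-C8, C9-C7 and C7-C3 gain double-bond character. C10 now bears its fluorine atom as a ring substituent, and C7 is a ring carbon with one hydrogen atom.

Geometries from B3LYP-D3(BJ)/def2-SVP; on them electronic energies in the gas phase, barriers from the reactant at its lowest located minimum. From M06-2X/def2-TZVP to ωB97M-V/def2-TZVP this step's barrier goes from 18.7 kcal/mol to 18.4 kcal/mol: by -0.3 kcal/mol. The class's own record, 357 steps computed alike: a median move of -0.4 kcal/mol, eight of ten from -0.7 kcal/mol to -0.1 kcal/mol: this step lies inside that span. For a next step computed alike expect the barrier at ωB97M-V/def2-TZVP within 0.3 kcal/mol of its barrier at M06-2X/def2-TZVP plus the class's median: of the steps counted, eight of ten or more bear that out. 0.3 kcal/mol is this step's miss with nothing added, 0.1 kcal/mol its miss with the median added (18.7 kcal/mol gives 18.3 kcal/mol, against 18.4 kcal/mol at ωB97M-V/def2-TZVP); the second is within the allowance. The 357 steps counted include this step.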